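`CC[C:5](=[C:2]=[O:9])[C:10](C)=[O:3].C[C:4]#[CH:7]>>CC[c:5]1[c:2](=[O:9])[c:4](C)[cH:7][o:3][c:10]1C`

`CC[C:5](=[C:2]=[O:9])[C:10](C)=[O:3].CO[C:4]#[CH:7]>>CC[c:5]1[c:2](=[O:9])[c:4](OC)[cH:7][o:3][c:10]1C`

One class holds both reactions shown: taken from left to right as drawn, either one is a [4+2] cycloaddition of an alpha-oxoketene with an alkyne to a 4H-pyran-4-one.

One group is changed between the two reactions: the methyl member has a methyl group on C4 of the alkyne, and the methoxy member has a methoxy group there, attached through its oxygen. The left-hand side of each reaction holds two separate molecules. One of them is the same in both members: a ketene in which C5 is double-bonded to C2 and C2 to O9, with an ethyl group on C5. C5 also bears C10, which is double-bonded to O3 and carries a methyl group. The other molecule is the alkyne, with C4 triple-bonded to C7 and a hydrogen on C7. The right-hand side holds one molecule with a six-membered ring. Its ring atoms run O3, C7, C4, C2, C5, C10. In both members, O3-C7 and C2-C4 are the two new bonds. O3-C10 drops to a single bond, and so does C5-C2. C10-C5 rises to a double bond, and C7-C4 goes from triple to double. No pair of atoms bonded on the left-hand side comes apart. The changed group sits directly on C4 on each side: an end of the triple bond on the left, a ring atom between C2 and C7 on the right.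

Either member's reaction energy is a difference between the separate, relaxed molecules of the two sides: right-hand side less left-hand side; reactants and products keep their gas-phase structures, and the solvent model is applied to these in a single-point calculation; the four reaction energies are electronic energies, computed at B3LYP-D3(BJ)/def2-SVP; two reaction energies within 1.0 kcal/mol of each other are too close to call; otherwise the more negative one is named as the lower.

Taken in the gas phase, the reaction energy is -63.8 kcal/mol in the methyl member's case and -67.4 kcal/mol in the methoxy member's: a difference of 3.6 kcal/mol, and the methoxy member lies lower.

In a conductor-like polarizable continuum model of toluene the methyl member shows a reaction energy of -62.8 kcal/mol, the methoxy member one of -67.3 kcal/mol: a difference of 4.5 kcal/mol, and the methoxy member lies lower.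

Run the methoxy member's reaction forwards and the methyl member's backwards, on paper: the energy of that exchange is the methoxy member's reaction energy less the methyl member's.

The methyl member's reaction energy shifts by +1.0 kcal/mol between the gas phase and the conductor-like model of toluene; the methoxy member's shifts by +0.1 kcal/mol; the difference was -3.6 kcal/mol and becomes -4.5 kcal/mol: a change of 0.9 kcal/mol.

In this class, where 333 pairs of 229 reactions are counted, the median shift of a reaction energy is 0.6 kcal/mol in size, the median change of a difference 0.2 kcal/mol; eight in ten differences change by 0.5 kcal/mol or less; a lower member can be named in the gas phase in 217 pairs: in the conductor-like model of toluene the same member is lower in 207, the other in none, and the call is too close in 10; this pair was itself counted.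

On a further pair from this class, the difference in the gas phase is kept as the estimate in the conductor-like model of toluene, with 0.5 kcal/mol either way covering eight cases out of ten; the ranking is kept in 207 of 217 ranked pairs; for a single reaction energy the median shift is 0.6 kcal/mol, two times the difference's 0.2 kcal/mol or more; the counts compare one setting with the other and give no verdict on the continuum model.

For this pair the rule is off by 0.9 kcal/mol, a miss outside the 0.5 kcal/mol that covers eight pairs in ten; the ranking is the same both times: the methoxy member lies lower in the gas phase and in the conductor-like model of toluene.

How often such an estimate holds was counted on some computed cases of the class; for further cases it may hold less often.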